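`CC[B:1](CC)[CH2:4][C:8](COC(C)=O)=[O:7]`

Reading the drawing as someone who might have to make this compound: boron B1 carries two ethyl groups and sits on the methylene carbon C4. Next to C4 stands the ketone carbon C8, which holds the oxygen O7 and an acetoxymethyl group. The step as drawn is `CC[B:1](CC)[CH2:4][C:8](COC(C)=O)=[O:7]>>CC[B:1](CC)[O:7][C:8](COC(C)=O)=[CH2:4]`. The step drawn here, read from left to right, is a 1,3-shift of boron from carbon to oxygen in an alpha-boryl ketone. The B1-C4 bond breaks and B1-O7 forms, while C8-O7 drops to a single bond and C4-C8 rises to a double bond.

The forecaster reasoned that the empty orbital on boron would take up a lone pair from O7. The forecaster judged that a cyclic transition state would carry a cost, but it reasoned that such a boron shift would be intrinsically easy. The acetoxymethyl group should have a small net influence on both barrier and reaction energy. The forecaster argued that the new boron-oxygen bond would be much stronger than the lost boron-carbon bond. That gain should outweigh trading a carbonyl pi bond for a weaker carbon-carbon pi bond, and the step should run strongly downhill.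

To put figures to the step, here the level is ωB97M-V/def2-TZVP//B3LYP-D3(BJ)/def2-SVP in the gas phase, energies are told in electronic energy and a barrier is measured from the reactant at its lowest located minimum, save where something else is named. For the shift of boron, the calculation gives a barrier of 11.7 kcal/mol at ωB97M-V/def2-TZVP//B3LYP-D3(BJ)/def2-SVP in the gas phase, in electronic energy, above the reactant at its lowest located minimum. The blind forecast of 14.0 kcal/mol for the barrier in electronic energy above the reactant at its lowest located minimum at ωB97M-V/def2-TZVP//B3LYP-D3(BJ)/def2-SVP in the gas phase came out 2.3 kcal/mol too high.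

That figure is one way of quoting the climb. Taking the same saddle point on to other kinds of energy, the calculation has a barrier of 10.8 kcal/mol at ωB97M-V/def2-TZVP//B3LYP-D3(BJ)/def2-SVP in the gas phase, in electronic energy with zero-point energy, above the reactant at its lowest located minimum. The enthalpy of activation is the heat content of the saddle point minus that of the reactant, with vibrational and thermal energy counted in and entropy left out. For this step it comes to a barrier of 10.5 kcal/mol at ωB97M-V/def2-TZVP//B3LYP-D3(BJ)/def2-SVP in the gas phase, in enthalpy, above the reactant at its lowest located minimum. The next entry is a barrier of 11.3 kcal/mol at ωB97M-V/def2-TZVP//B3LYP-D3(BJ)/def2-SVP in the gas phase, in free energy (harmonic, 1 atm), above the reactant at its lowest located minimum. Changing the standard state gives a barrier of 11.3 kcal/mol at ωB97M-V/def2-TZVP//B3LYP-D3(BJ)/def2-SVP in the gas phase, in free energy (harmonic, 1 M), above the reactant at its lowest located minimum. Treating the low modes gives a barrier of 11.1 kcal/mol at ωB97M-V/def2-TZVP//B3LYP-D3(BJ)/def2-SVP in the gas phase, in free energy (low modes after Grimme, 1 atm), above the reactant at its lowest located minimum. With both changes made, the step has a barrier of 11.1 kcal/mol at ωB97M-V/def2-TZVP//B3LYP-D3(BJ)/def2-SVP in the gas phase, in free energy (low modes after Grimme, 1 M), above the reactant at its lowest located minimum.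

The method can be changed as well, and level after level on the same structures (the saddle point and the minima on both sides, from B3LYP-D3(BJ)/def2-SVP), the barrier in electronic energy above the reactant at its lowest located minimum in the gas phase reads 14.0 kcal/mol at B3LYP-D3(BJ)/def2-SVP, 11.1 kcal/mol at PBE0-D3(BJ)/def2-SVP, 10.8 kcal/mol at PBE0-D3(BJ)/def2-TZVP, 13.3 kcal/mol at ωB97X-D/def2-TZVP and 11.7 kcal/mol at ωB97M-V/def2-TZVP. Taken one by one against the geometry's own level, going from B3LYP-D3(BJ)/def2-SVP to PBE0-D3(BJ)/def2-SVP//B3LYP-D3(BJ)/def2-SVP, in electronic energy in the gas phase, lowers the barrier, counted from the reactant at its lowest located minimum, by 2.9 kcal/mol. In the second comparison, going from B3LYP-D3(BJ)/def2-SVP to PBE0-D3(BJ)/def2-TZVP//B3LYP-D3(BJ)/def2-SVP, in electronic energy in the gas phase, lowers the barrier, counted from the reactant at its lowest located minimum, by 3.2 kcal/mol. In the third, going from B3LYP-D3(BJ)/def2-SVP to ωB97X-D/def2-TZVP//B3LYP-D3(BJ)/def2-SVP, in electronic energy in the gas phase, moves the barrier, counted from the reactant at its lowest located minimum, by 0.7 kcal/mol: the two values count as about the same.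

That leaves the boron enolate at the far end of the step. The path ends with a reaction energy of -15.7 kcal/mol at B3LYP-D3(BJ)/def2-SVP in the gas phase, in electronic energy, between the minima at the two ends of the path. The same path shows a reaction energy of -14.6 kcal/mol at ωB97M-V/def2-TZVP//B3LYP-D3(BJ)/def2-SVP in the gas phase, in electronic energy, between the minima at the two ends of the path. The calculation also has a reaction energy of -14.1 kcal/mol at ωB97M-V/def2-TZVP//B3LYP-D3(BJ)/def2-SVP in the gas phase, in electronic energy, between the reactant and the product, each at its lowest located minimum. The blind forecast of -24.0 kcal/mol for the reaction energy in electronic energy between the reactant and the product, each at its lowest located minimum at ωB97M-V/def2-TZVP//B3LYP-D3(BJ)/def2-SVP in the gas phase came out 9.9 kcal/mol too low.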